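`C[C:8](C)=[N+:6](C1CC1)[BH3-:1]>>C[CH:8](C)[N:6](C1CC1)[BH2:1]`

`COC(OC)[N+:6]([BH3-:1])=[C:8](C)C>>COC(OC)[N:6]([BH2:1])[CH:8](C)C`

As drawn, from left to right, either reaction is a hydride shift from boron to carbon in the Lewis adduct of a borane and an imine.

One group on N6 separates the two structures. The cyclopropyl member has a three-membered carbon ring there, joined to N6 through one ring carbon; the dimethoxymethyl member has a carbon that bears one hydrogen and two methoxy groups. The rest of the drawing is common to both. In each reactant, N6 carries a formal positive charge and is bonded to the changed group, to boron B1 and, by a double bond, to C8. B1 carries a formal negative charge and three hydrogens, one of them named H1. C8 carries two methyl groups.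

In both reactions H1 moves from boron to carbon: the B1-H1 bond breaks and the H1-C8 bond forms. C8-N6 drops to a single bond. The changed group is bonded directly to N6, one end of C8-N6, and stands one atom away from B1 and C8, the two atoms between which H1 moves. None of its own bonds forms or breaks. Each product has no formal charges: N6 holds the changed group, a boron with two hydrogens, and an isopropyl group whose central carbon is C8.

Both members' barriers are counted from the reactant at its lowest located minimum; the barriers are given in electronic energy, in the gas phase; each structure is the one optimised at B3LYP-D3(BJ)/def2-SVP, whatever the level of its energy; which barrier is the lower is said only for gaps over 1.0 kcal/mol. At M06-2X/def2-TZVP the calculation gives 24.2 kcal/mol for the cyclopropyl member and 22.9 kcal/mol for the dimethoxymethyl member; the gap is 1.3 kcal/mol, and the lower barrier is the dimethoxymethyl member's. The cyclopropyl member comes to a barrier of 23.8 kcal/mol at ωB97M-V/def2-TZVP, the dimethoxymethyl member to one of 22.8 kcal/mol, a gap of 1.0 kcal/mol: too close to call. The change from M06-2X/def2-TZVP to ωB97M-V/def2-TZVP moves the cyclopropyl member's barrier by -0.4 kcal/mol and the dimethoxymethyl member's by -0.1 kcal/mol: the gap (the dimethoxymethyl member's barrier less the cyclopropyl member's) goes from -1.3 kcal/mol to -1.0 kcal/mol and so moves by 0.3 kcal/mol. For the 115 pairs counted in this class, which 80 reactions make up, the median size of a barrier's move is 0.5 kcal/mol, that of a gap's move 0.4 kcal/mol; 0.8 kcal/mol or less is the move of eight gaps in ten; of the 73 pairs whose gap is called at M06-2X/def2-TZVP, the order at ωB97M-V/def2-TZVP is the same in 70, the reverse in none and too close to call in 3; the count takes in this pair too. Where a further pair of the class comes in, what the gap is at M06-2X/def2-TZVP serves as the estimate at ωB97M-V/def2-TZVP, and eight of ten stay within 0.8 kcal/mol of that; a barrier by itself moves by 0.5 kcal/mol in the median, more than a gap (0.4 kcal/mol) but less than twice as far; none of these numbers says how accurate either level is. This pair's own move of the gap, 0.3 kcal/mol, lies within the 0.8 kcal/mol that covers eight cases of ten; the pair's order, called at M06-2X/def2-TZVP, comes too close to call at ωB97M-V/def2-TZVP.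

How often such an estimate holds was counted on some computed cases of the class; for further cases it may hold less often.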